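Faced with `C[C:1](=[O:7])[C@@:3](O)([O-:2])[C:9](F)(F)F>>C[C@:1]([O-:7])([C:3](O)=[O:2])[C:9](F)(F)F`, the forecaster thought of the alkoxide of a hydrated ketone. The drawing is specific about the atoms. C3 carries a hydroxyl group, the oxide oxygen O2 and the trifluoromethyl group, attached through its carbon C9, and it is joined to C1, the ketone carbon, which also bears a methyl group. On the right-hand side C9 is bonded to C1, O7 is the oxide oxygen, and C3 belongs to a carboxylic acid group. C3-C9 breaks and C9-C1 forms, O2-C3 rises to a double bond, and C1-O7 drops to a single bond.

The step drawn here, read from left to right, is a 1,2-shift of a carbon group in the hydroxide adduct of an aliphatic 1,2-diketone, the migration step of the benzilic acid rearrangement.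

The forecaster reasoned that the oxide on C3 would push electrons toward the forming carbonyl of the acid group. It reasoned that O7 would accept the pair and end as an alkoxide. The forecaster pictured one concerted shift with C9 partly bonded to both C3 and C1. The forecaster judged the trifluoromethyl group a poor migrating group because its carbon would be electron poor. It thought that a bridging carbon of that kind could hardly carry partial positive character, which should raise the barrier. The forecaster expected a good driving force from the new alkoxide beside the trifluoromethyl group and from the carboxylic acid that would form. The forecaster judged the height of the barrier by setting the reluctant group against that driving force. The forecaster pictured C9 bridging nearly symmetrically at the saddle point, with C3-C9 somewhat shorter than C9-C1. It concluded that the transition state would be central.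

What the calculation adds begins with the energy. Unless something else is named, an energy here is an electronic energy at ωB97M-V/def2-TZVP on geometries from B3LYP-D3(BJ)/ma-def2-SVP (with p functions on hydrogen) in a conductor-like polarizable continuum model of water, and a barrier is counted from the minimum at the reactant end of the path; the geometries were optimised in that medium too. For the step as drawn, the barrier in electronic energy above the minimum at the reactant end of the path in a conductor-like polarizable continuum model of water, always with the saddle point and the minima on both sides as optimised at B3LYP-D3(BJ)/ma-def2-SVP (with p functions on hydrogen), comes to 18.8 kcal/mol at B3LYP-D3(BJ)/ma-def2-SVP (with p functions on hydrogen), 23.7 kcal/mol at M06-2X/def2-TZVP, 20.9 kcal/mol at PBE0-D3(BJ)/def2-TZVP, 21.8 kcal/mol at ωB97X-D/def2-TZVP and 22.9 kcal/mol at ωB97M-V/def2-TZVP. The blind forecast of 18.0 kcal/mol for the barrier in electronic energy above the minimum at the reactant end of the path at ωB97M-V/def2-TZVP//B3LYP-D3(BJ)/ma-def2-SVP (with p functions on hydrogen) in a conductor-like polarizable continuum model of water lies 4.9 kcal/mol under the calculated value.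

Attention moves from the height of the step to its saddle point, a structure with a single imaginary frequency of 177i cm-1. Of the stretching of the two forming and breaking bonds in the imaginary mode, C3-C9 makes up 82%. For the bond that breaks, the calculation places C3-C9 at 1.57 Å at the reactant end of the path and C3-C9 at 2.23 Å at the transition state. The forecast of 1.95 Å for C3-C9 is 0.28 Å shorter than the calculated value. As to the bond that forms, the optimised structures have C9-C1 at 2.45 Å and C9-C1 at 1.57 Å at the product end of the path. The blind forecast of 2.10 Å for C9-C1 at the transition state is 0.35 Å shorter than the calculated value.

The electronic side of the saddle point can be read atom by atom, and each charge below stands beside its value in the reactant. By bond order is meant the Wiberg bond order in the IAO basis, by charge the IAO charge, at B3LYP-D3(BJ)/ma-def2-SVP (with p functions on hydrogen). The computed structures have C9 with a charge of 0.76 e at the reactant end of the path and C9 with a charge of 0.48 e at the transition state. Next come C3 with a charge of 0.35 e at the reactant end of the path and C3 with a charge of 0.46 e at the transition state. The same two points give C1 with a charge of 0.37 e at the reactant end of the path and C1 with a charge of 0.34 e at the transition state.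

How far each bond has travelled is a separate question, and the bond orders speak to it. The saddle point carries a C3-C9 bond order of 0.27 and a C9-C1 bond order of 0.14. Around the two oxygens, the calculation has an O2-C3 bond order of 1.56 and a C1-O7 bond order of 1.69. C3-C9 stands at 70% of its change in bond order, and C9-C1 stands at 16% of its change in bond order. At the transition state, C3-C9 is further along than C9-C1. Along the path the bonds change in one stage. On average the two forming and breaking bonds stand at 43% of their change in bond order at the transition state. The blind forecast that the transition state would be central holds: the transition state is central.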